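We start with the left side of the board. `C[CH:2]([C:1](N)=O)/[C:5](N)=[N:8]/O>>C/[CH:2]=[C:5](/N)[N:8](O)[C:1](N)=O`. The reactant carries a methyl-bearing carbon that holds two groups: a primary amide and an amidoxime, the latter with an amino group and a hydroxyl on its nitrogen. One bond forms, N8-C1, and one bond breaks, C1-C2; the reacting atoms make a ring of four at the transition state.

In e, and in the order reactant end of the path, transition state, product end, the labelled atoms bear these IAO charges, at B3LYP-D3(BJ)/def2-SVP: C1 0.43, 0.46, 0.49; C2 -0.15, -0.38, -0.21; C5 0.25, 0.31, 0.18; N8 -0.24, -0.01, -0.06.

C2 is the carbon that bears the methyl group and sits between the amide carbon and the amidoxime carbon, and of the three places it is at the transition state that C2 is most negative: by 0.23 e against the reactant end of the path, by 0.17 e against the product end. N8 is the amidoxime nitrogen, the one that holds the hydroxyl group, and among the labelled atoms N8 has become more positive by 0.23 e on the way to the transition state, more than any other.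

Once more in the order reactant end of the path, transition state, product end, the bonds that change have these Wiberg orders (IAO basis, at B3LYP-D3(BJ)/def2-SVP): N8-C1 0.01, 0.77, 1.05; C1-C2 0.93, 0.35, 0.02; C5-C2 0.98, 1.08, 1.74; N8-C5 1.66, 1.42, 1.01.

The synchronicity at the transition state is 0.93: it is counted only over the bonds that form or break (N8-C1 and C1-C2), not over those that only change their order, and 1 would mean that all of them have gone through the same share of their change in bond order. In the mode that belongs to the single imaginary frequency of 321i cm-1 at the transition state, C1-C2 has the largest share of the stretching of the two forming and breaking bonds: 93%. Added up over the changing bonds that end at one atom, the Wiberg orders at the reactant end of the path, at the transition state and at the product end come to: C2 (C1-C2 and C5-C2): 1.91, 1.43, 1.76, lowest at the transition state; N8 (N8-C1 and N8-C5): 1.67, 2.19, 2.06, highest at the transition state. Of every 100 labelled atoms, in the steps computed for this set as this one was, that have two or more changing bonds and are more negative at the transition state than at either end of the path, the sum of these bonds' orders is lowest at the transition state, by 0.10 or more against both ends, in 95, neither lowest nor highest by that much in 5, and highest in 0; C2 is one of the 95 with the lowest sum at the transition state.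

For this passage of the amide carbon C1 from carbon to nitrogen, our calculation gives a barrier of 67.0 kcal/mol in electronic energy above the minimum at the reactant end of the path at ωB97M-V/def2-TZVP//B3LYP-D3(BJ)/def2-SVP in the gas phase.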